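`N[N:3](O)[C:7](=O)[O:8][CH3:9]`

The ring of atoms in which the bonds change, present at the saddle point, has four members: N3, C7, O8 and C9. The reaction as drawn is `N[N:3](O)[C:7](=O)[O:8][CH3:9]>>N[N:3](O)[CH3:9].O=[C:7]=[O:8]`. In this step a carbon-nitrogen bond forms, a carbon-nitrogen bond breaks, a carbon-oxygen bond breaks and a carbon-oxygen single bond becomes a double bond; the steps of its class, steps that start from one molecule, taken from two public data sets and computed anew, all share this pattern of bonds between the same elements. Of a structure only the changing bonds, and which of them have an atom in common, decide on membership; 10 non-hydrogen atoms is the largest member's size. The reactant, `N[N:3](O)[C:7](=O)[O:8][CH3:9]`, is a single neutral molecule, a methyl carbamate in which the nitrogen N3 carries three groups: an amino group, a hydroxyl group and the carbonyl carbon C7. Besides N3, C7 bears a doubly bonded oxygen and the ester oxygen O8. O8 links C7 to C9, and C9 is a methyl carbon with three hydrogens. As drawn, no atom of the molecule has a formal charge. The methyl carbon C9 exchanges one bonding partner for another: the C9-O8 bond breaks and the C9-N3 bond forms. At the carbonyl carbon, the N3-C7 bond breaks and the C7-O8 bond rises to a double bond. Two molecules result. In `N[N:3](O)[CH3:9]`, N3 now bears the methyl group where C7 stood. In `O=[C:7]=[O:8]`, carbon dioxide, C7 holds two double bonds to oxygen, one of them to O8. The two barriers told here count from the minimum at the reactant end of the path; in this class one molecule passes through the saddle point; all at B3LYP-D3(BJ)/def2-SVP in the gas phase, the geometries and harmonic frequencies too. Vibrations keep half a quantum each even at absolute zero: the zero-point energy; its change on the way to the saddle point goes into the barrier. This step has an electronic barrier of 57.1 kcal/mol; with zero-point energy it stands at 54.7 kcal/mol: a correction of -2.4 kcal/mol. 123 steps counted for the class: a median correction of -1.9 kcal/mol, four in five between -2.9 kcal/mol and -1.2 kcal/mol; this step's correction lies inside that range. With 1.9 kcal/mol taken off, the electronic barrier met the barrier with zero-point energy within 1.0 kcal/mol in at least four of five counted steps; the same serves for a further step of the class. The rule's answer for this step is 55.2 kcal/mol, the calculated barrier 54.7 kcal/mol; they part by 0.5 kcal/mol: inside the margin.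

How often such an estimate holds was counted on some computed cases of the class; for further cases it may hold less often.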